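Bonds that have to break in `COc1ccccc1[C:4]1=[CH:2][C@H:3](C)[C:7](=[O:9])[CH2:1]1>>COc1ccccc1[C:4](/[CH:2]=[CH:3]/C)=[CH2:1].[C-:7]#[O+:9]`: C3-C7 and C1-C7, the two ring bonds on the carbonyl carbon C7; the bonds to be made are double bonds between atoms already joined. As drawn, from left to right, this step is a cheletropic loss of carbon monoxide from a cyclic ketone to a diene.

The reactant is a five-membered ring of C1, C2, C3, C4 and C7, with C7 as the ketone carbon carrying O9. C4 and C2 share the one carbon-carbon double bond of that ring. C4 also bears a phenyl ring with a methoxy group ortho to the point of attachment, and C2 has one hydrogen. C3 is a stereocentre with one hydrogen and a methyl group, drawn with a defined configuration. C1 is a methylene between C4 and C7.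

With C3-C7 and C1-C7 broken, C7 and O9 leave as carbon monoxide. C7-O9, drawn double in the ketone, is drawn triple in that small molecule, with a formal negative charge on C7 and a formal positive charge on O9. In the open-chain diene, C3-C2 rises to a double bond and C4-C1 rises to a double bond, while C2-C4 drops to a single bond. C1 ends as a terminal methylene on C4. The C2-C3 double bond is drawn trans, with C4 and the methyl group on opposite sides, and the stereocentre at C3 is gone.

No structure was relaxed in a solvent model: each such model acts on the gas-phase geometries as they are; the zero of every barrier is the reactant at its lowest located minimum; every barrier here is an electronic energy at B3LYP-D3(BJ)/def2-SVP. In a conductor-like polarizable continuum model of acetonitrile this step's barrier is 55.7 kcal/mol; in the SMD (solvation model based on density) continuum model of acetonitrile it is 57.0 kcal/mol, and the shift is +1.3 kcal/mol. Taking the 453 counted steps of the class together, eight of ten shifts lie from +1.0 kcal/mol to +2.1 kcal/mol, around a median of +1.3 kcal/mol; this step belongs to those counted and lies within that span. For a further step that belongs to this class, the estimate of the barrier in the SMD model of acetonitrile is the value in the conductor-like model of acetonitrile plus 1.3 kcal/mol; the margin on that is 0.8 kcal/mol, the farthest that the span runs from its median; the margin tells how well the one model's barrier can stand in for the other's, nothing on either model's accuracy; with 0.8 kcal/mol of margin on 1.3 kcal/mol, eight cases of ten share the sign of the shift, while its size runs from +1.0 kcal/mol to +2.1 kcal/mol. For the step at hand, 55.7 kcal/mol plus 1.3 kcal/mol gives 57.0 kcal/mol, the very value computed in the SMD model of acetonitrile, to the tenth; without the 1.3 kcal/mol of the rule the gap is 1.3 kcal/mol.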